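`O=C(C(F)(F)F)[C:8]1=[C:5](Cl)[C:10](=[O:4])[C:6](=[O:9])[O:3]1`

How high is the barrier of this step, and how far does the number differ from one level of theory to the next?

Let us begin with the drawn ring. It has five members: O3, C6, C10, C5 and C8. C8 sits next to the ring oxygen O3 and carries a carbonyl group with a trifluoromethyl group on it. Its neighbour C5 carries chlorine. C10 and C6 are both ring carbonyl carbons, C10 with O4 and C6 with O9, and C6 stands between C10 and O3. The whole step, with those labels, is `O=C(C(F)(F)F)[C:8]1=[C:5](Cl)[C:10](=[O:4])[C:6](=[O:9])[O:3]1>>[O+:9]#[C-:6].O=C(C(F)(F)F)[C:8](=[O:3])[C:5](Cl)=[C:10]=[O:4]`.

Now read it from left to right. O3-C6 and C6-C10 break, which frees C6 with O9 as carbon monoxide, and the ring is gone. O3-C8 rises to a double bond, C5-C8 drops to a single bond, C10-C5 rises to a double bond, and C6-O9 rises to a triple bond. The chlorine stays on C5, and the carbonyl group with its trifluoromethyl group stays on C8. The step drawn here, read from left to right, is a loss of carbon monoxide from a furan-2,3-dione to an alpha-oxoketene.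

The saddle point and the minima on both sides were optimised at B3LYP-D3(BJ)/def2-SVP, and every other level here is a single point on those geometries. What does going to another level do to the barrier? And how high is the barrier at each level? What follows is electronic energy at B3LYP-D3(BJ)/def2-SVP in the gas phase wherever nothing else is named, with each barrier counted from the reactant at its lowest located minimum.

Begin with the level that keeps the basis set of the geometry. In electronic energy in the gas phase, the change from B3LYP-D3(BJ)/def2-SVP to B3LYP/def2-SVP//B3LYP-D3(BJ)/def2-SVP moves the barrier, counted from the reactant at its lowest located minimum, by 0.6 kcal/mol, which counts as about the same. The remaining level changes functional and basis set at once. In electronic energy in the gas phase, the change from B3LYP-D3(BJ)/def2-SVP to PBE0-D3(BJ)/def2-TZVP//B3LYP-D3(BJ)/def2-SVP raises the barrier, counted from the reactant at its lowest located minimum, by 3.2 kcal/mol.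

Now to the height itself, beginning at the geometry's own level: in the calculation, the barrier in electronic energy above the reactant at its lowest located minimum in the gas phase, always with the saddle point and the minima on both sides as optimised at B3LYP-D3(BJ)/def2-SVP, comes to 30.4 kcal/mol at B3LYP-D3(BJ)/def2-SVP, 31.0 kcal/mol at B3LYP/def2-SVP and 33.5 kcal/mol at PBE0-D3(BJ)/def2-TZVP.

One question remains for the two products: what is the reaction energy at each level? For carbon monoxide and the alpha-oxoketene, the calculation returns a reaction energy in electronic energy between the separate, relaxed molecules of the two sides at B3LYP-D3(BJ)/def2-SVP in the gas phase that comes to 19.3 kcal/mol. Next stands a reaction energy in electronic energy between the separate, relaxed molecules of the two sides at B3LYP/def2-SVP//B3LYP-D3(BJ)/def2-SVP in the gas phase that comes to 16.3 kcal/mol. Then comes a reaction energy in electronic energy between the separate, relaxed molecules of the two sides at PBE0-D3(BJ)/def2-TZVP//B3LYP-D3(BJ)/def2-SVP in the gas phase that comes to 21.9 kcal/mol. Outside that comparison, ωB97M-V/def2-TZVP, which benchmarks usually find more accurate, gives this step a barrier of 29.1 kcal/mol and a reaction energy of +12.1 kcal/mol on the same geometries.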